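What changes in this step, atom by atom, and how high is its barrier?

Let us start with the drawing, since everything in the answer hangs on it: `C[Si:2](C)(C)[N:1](c1ccccc1)[CH:8]=[O:4]>>C[Si:2](C)(C)[O:4]/[CH:8]=[N:1]/c1ccccc1`. Look at the reactant and take the reacting atoms one at a time. N1 has three neighbours: Si2, C8 and the ipso carbon of a phenyl ring, and it carries no hydrogen. Si2 bears three methyl groups, which makes it a trimethylsilyl group, with N1 as its fourth neighbour. C8 bears one hydrogen and is joined to N1 by a single bond and to O4 by a double bond, so the reactant is a formamide. O4 has C8 as its sole neighbour.

The step drawn here, read from left to right, is a 1,3-shift of a silyl group from nitrogen to oxygen.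

Now follow the bonds between the labelled atoms. N1 and O4 are the two ends of a three-atom unit with C8 in the middle, and Si2 starts on the nitrogen end. Si2-O4 forms. Si2-N1 breaks. Those are the one bond made and the one bond lost. Within the unit, N1-C8 rises to a double bond and C8-O4 drops to a single bond. The three methyl groups, the phenyl ring and the hydrogen on C8 stay where they are.

The product, `C[Si:2](C)(C)[O:4]/[CH:8]=[N:1]/c1ccccc1`, is a silyl imidate. O4 now bears Si2 and C8, and N1 bears the phenyl ring and its double bond to C8. As drawn, O4 and the phenyl ring lie on opposite sides of that double bond.

Both barriers are electronic energies in the gas phase, counted from the reactant at its lowest located minimum, on geometries from B3LYP-D3(BJ)/def2-SVP. From B3LYP-D3(BJ)/def2-SVP to ωB97M-V/def2-TZVP this step's barrier goes from 20.2 kcal/mol to 18.6 kcal/mol: by -1.6 kcal/mol. That move has a median of -2.1 kcal/mol in its class (77 steps computed alike) and runs from -3.8 kcal/mol to -1.5 kcal/mol in eight of ten: this step lies inside that span. What to allow for on a next step of this class computed alike: 1.7 kcal/mol around the barrier at B3LYP-D3(BJ)/def2-SVP with the class's median added, as in eight of ten or more of these steps. For this step too the sum came within the allowance: 18.1 kcal/mol, 0.5 kcal/mol from its barrier at ωB97M-V/def2-TZVP.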